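In `COC(=O)Oc1cccc([C:6]#[N+:7][S-:1])c1.C[CH:4]=[CH2:2]>>COC(=O)Oc1cccc([C:6]2=[N:7][S:1][C@@H:4](C)[CH2:2]2)c1`, the carbon C6 carries an aryl ring, and that ring bears a methyl carbonate group in the position meta to C6. C6 is bonded to N7, which carries a formal positive charge, and N7 is bonded to S1, the terminal atom, which carries a formal negative charge. On the other partner, C4 bears a methyl group, while C2 is the methylene end of the double bond. Two bonds are needed: C6-C2 forms at the carbon end and S1-C4 forms at the sulfur end. C2-C4 drops to a single bond. C6-N7 is drawn triple on the left and double on the right. The product `COC(=O)Oc1cccc(C2=NS[C@@H](C)C2)c1` holds a five-membered ring containing one nitrogen and one sulfur.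

As drawn, from left to right, this step is a 1,3-dipolar cycloaddition of a nitrile sulfide to an alkene.

What, then, is the barrier of this step? The answer depends on which zero is used and which method is applied, and each choice opens a question of its own. How high does the saddle point lie above the separated molecules? How high does it lie above the complex of the two partners? And how far does the figure move when the geometries stay and the method changes?

Energies are given in electronic energy at ωB97M-V/def2-TZVP//B3LYP-D3(BJ)/def2-SVP in the gas phase, unless something else is named, and a barrier is counted from the separated molecules. On that footing the calculation gives an 8.9 kcal/mol barrier in electronic energy above the separated molecules at ωB97M-V/def2-TZVP//B3LYP-D3(BJ)/def2-SVP in the gas phase.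

The separated molecules are one possible starting point. The reactant end of the path is another, a complex that holds both partners. The same saddle point carries a 15.4 kcal/mol barrier in electronic energy above the complex of the two partners at ωB97M-V/def2-TZVP//B3LYP-D3(BJ)/def2-SVP in the gas phase.

How far apart do the two zeros lie for the method that produced the geometries? Counted from the complex of the two partners the barrier in electronic energy at B3LYP-D3(BJ)/def2-SVP in the gas phase is 8.5 kcal/mol higher than counted from the separated molecules. One caution: in a basis of this size each partner borrows the other's basis functions once the two are close, which lowers the complex and the transition state by a few kcal/mol against the separated molecules (basis-set superposition).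

The remaining question concerns the method, with the structures left untouched. With the saddle point and the minima on both sides kept as optimised at B3LYP-D3(BJ)/def2-SVP, the barrier in electronic energy above the separated molecules in the gas phase comes to 4.3 kcal/mol at B3LYP-D3(BJ)/def2-SVP, 8.3 kcal/mol at M06-2X/6-31G(d), 3.8 kcal/mol at PBE0-D3(BJ)/def2-SVP, 10.4 kcal/mol at ωB97X-D/def2-TZVP and 8.9 kcal/mol at ωB97M-V/def2-TZVP. The shifts can be taken one at a time. For one of them, set against B3LYP-D3(BJ)/def2-SVP, M06-2X/6-31G(d)//B3LYP-D3(BJ)/def2-SVP raises the barrier, counted from the separated molecules, by 4.0 kcal/mol, both in electronic energy in the gas phase. For another, set against B3LYP-D3(BJ)/def2-SVP, PBE0-D3(BJ)/def2-SVP//B3LYP-D3(BJ)/def2-SVP moves the barrier, counted from the separated molecules, by 0.5 kcal/mol, which counts as about the same, both in electronic energy in the gas phase. And for a third, set against B3LYP-D3(BJ)/def2-SVP, ωB97X-D/def2-TZVP//B3LYP-D3(BJ)/def2-SVP raises the barrier, counted from the separated molecules, by 6.1 kcal/mol, both in electronic energy in the gas phase.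

Where does the step lead?

The step has a reaction energy of -47.2 kcal/mol in electronic energy between the minima at the two ends of the path at ωB97M-V/def2-TZVP//B3LYP-D3(BJ)/def2-SVP in the gas phase. The path shows a reaction energy of -37.6 kcal/mol in electronic energy between the minima at the two ends of the path at B3LYP-D3(BJ)/def2-SVP in the gas phase.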